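What happens along the path of `C/[CH:1]=[N:3]\[CH:5]1[O:6][C:8]1(N)[CH2:4]C>>C[CH:1](/[N:3]=[CH:5]\[C:8](N)=[O:6])[CH2:4]C`, and how high is its barrier?

Start with the groups in the drawing. C8 sits in a three-membered ring with C5 and O6, and it carries an amino group and an ethyl group whose methylene carbon is C4. C5 is the other ring carbon, and it bears the imine nitrogen N3. N3 is double-bonded to C1, which carries a methyl group. Reading the two sides against each other, C1-C4 forms, while C4-C8 and C5-O6 break. The ethyl group therefore leaves C8 for C1 and the ring opens. C8-O6 rises to a double bond, C5-N3 rises to a double bond, and C1-N3 drops to a single bond.

From the structures alone the forecaster reasoned that opening the ring at C5 would be the easy part. It expected the lone pair on N3 to help at C5 and the amino group to help at C8. C5-O6 should therefore stretch and break before C4-C8 changes. The forecaster reasoned that the shift of the ethyl group would be the hard part, since C4 has no lone pair to assist. It thought that this shift would dominate the transition state and that the saddle would therefore lie late. The forecaster pictured a path in two stages, with ring opening and then migration. It expected the new amide carbonyl and the conjugated imine to hold the barrier down, but an alkyl shift of this kind should still be costly.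

Now to the calculation, and two conventions come with it. Barriers are counted from the minimum at the reactant end of the path; unless something else is named they are given in electronic energy, in the gas phase, at B3LYP-D3(BJ)/def2-SVP. Charges are IAO charges and bond orders are Wiberg bond orders in the IAO basis.

Take the three bonds C1-C4, C4-C8 and C5-O6: at 1% of the stretch of the path in which the bonds change the electronic energy at B3LYP-D3(BJ)/def2-SVP in the gas phase is 7.8 kcal/mol above the minimum at the reactant end of the path, with C1-C4 at 3.10 Å (bond order 0.00), C4-C8 at 1.53 Å (0.97), C5-O6 at 1.58 Å (0.78).

Do the bonds change together or one after the other? The blind forecast that C5-O6 would change before C4-C8 along the path holds: along the path C4-C8 lags behind C5-O6. Bond by bond, C5-O6 is half changed at 24% of the stretch of the path in which the bonds change, C4-C8 is half changed at 66% of that stretch and C1-C4 is half changed at 74% of that stretch. For the new bond, along the path C1-C4 lags behind C5-O6.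

Where does the transition state lie? The transition state comes at 65% of the stretch of the path in which the bonds change. At the transition state, C5-O6 is further along than C1-C4, and at the transition state, C4-C8 is less advanced than C5-O6. The blind forecast that the transition state would be late does not hold: judged by how far the bond changes have come, the transition state is central.

How high is that saddle? The calculation assigns it a barrier in electronic energy above the minimum at the reactant end of the path at B3LYP-D3(BJ)/def2-SVP in the gas phase that comes to 54.4 kcal/mol. Beside it stands a barrier in electronic energy above the minimum at the reactant end of the path at ωB97M-V/def2-TZVP//B3LYP-D3(BJ)/def2-SVP in the gas phase that comes to 63.1 kcal/mol. The blind forecast of 32.0 kcal/mol for the barrier in electronic energy above the minimum at the reactant end of the path at B3LYP-D3(BJ)/def2-SVP in the gas phase came out 22.4 kcal/mol too low. As for the profile as a whole, the blind forecast that the path would run in two stages does not hold: the path runs in one stage.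

Back to C1-C4 and its two partners: at 100% of the stretch of the path in which the bonds change the electronic energy at B3LYP-D3(BJ)/def2-SVP in the gas phase is 9.0 kcal/mol above the minimum at the reactant end of the path, with C1-C4 at 1.94 Å (bond order 0.87), C4-C8 at 2.49 Å (0.03), C5-O6 at 2.34 Å (0.07). The point at 100% of that stretch is not the path's end: its energy stands 39.8 kcal/mol above the minimum at the product end of the path. The whole step has a reaction energy in electronic energy between the minima at the two ends of the path at B3LYP-D3(BJ)/def2-SVP in the gas phase that comes to -30.8 kcal/mol.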